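`Cl/[CH:4]=[CH:8]\[CH:5]=[CH2:1].O=C1C=C(Cl)C(=O)[CH:9]=[CH:3]1`

Two carbon-carbon bonds have to be made in this step, C1-C3 and C4-C9, and none has to be broken outright. The diene `Cl/[CH:4]=[CH:8]\[CH:5]=[CH2:1]` offers its two ends, the methylene carbon C1 and the chlorine-bearing carbon C4. The quinone `O=C1C=C(Cl)C(=O)[CH:9]=[CH:3]1` offers the ring double bond C3-C9, the one whose carbons carry hydrogen only; the other ring double bond, which bears chlorine, stays as it is. As the new bonds close, C1-C5 drops to a single bond, C8-C4 drops to a single bond, C3-C9 drops to a single bond, and C5-C8 rises to a double bond. The product `O=C1C=C(Cl)C(=O)[C@H:9]2[C@H:4](Cl)[CH:8]=[CH:5][CH2:1][C@@H:3]12` thus has a new six-membered carbocycle joined to the old one along C3-C9. At the saddle point the reacting atoms form a ring of six atoms, and the approach is endo.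

The saddle point and the minima on both sides were optimised at B3LYP-D3(BJ)/def2-SVP in the gas phase; every other level treated below is a single point on those geometries. What remains open is a matter of numbers. How high is the barrier at the level of the geometries? By how much, and in which direction, does each of the other levels displace it? What part does the dispersion term play? A convention is needed at this point: unless something else is named, an energy here is an electronic energy at B3LYP-D3(BJ)/def2-SVP in the gas phase, and a barrier is counted from the separated molecules.

The shifts are taken up ahead of the barriers themselves. Within the level of the geometries itself, at B3LYP-D3(BJ)/def2-SVP, in electronic energy, the D3(BJ) dispersion term lowers the barrier, counted from the separated molecules, by 14.0 kcal/mol. Next is the first of two levels that share a name and differ in basis set: set against B3LYP-D3(BJ)/def2-SVP, M06-2X/6-31G(d)//B3LYP-D3(BJ)/def2-SVP raises the barrier, counted from the separated molecules, by 3.8 kcal/mol, both in electronic energy in the gas phase. For its companion, set against B3LYP-D3(BJ)/def2-SVP, M06-2X/def2-TZVP//B3LYP-D3(BJ)/def2-SVP raises the barrier, counted from the separated molecules, by 7.0 kcal/mol, both in electronic energy in the gas phase. For the remaining level, set against B3LYP-D3(BJ)/def2-SVP, PBE0-D3(BJ)/def2-TZVP//B3LYP-D3(BJ)/def2-SVP raises the barrier, counted from the separated molecules, by 1.7 kcal/mol, both in electronic energy in the gas phase.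

With the shifts in hand, the absolute values can be set side by side for this one saddle point: the barrier in electronic energy above the separated molecules in the gas phase, always with the saddle point and the minima on both sides as optimised at B3LYP-D3(BJ)/def2-SVP, comes to 11.0 kcal/mol at B3LYP-D3(BJ)/def2-SVP, 25.1 kcal/mol at B3LYP/def2-SVP, 14.8 kcal/mol at M06-2X/6-31G(d), 18.0 kcal/mol at M06-2X/def2-TZVP and 12.7 kcal/mol at PBE0-D3(BJ)/def2-TZVP.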